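`CC(C)[C:2](=[CH2:6])[CH2:9][S@@:7](C)=[O:4]`

Student: Could you take me through this step, from one end of the path to the other?

Tutor: Gladly. Begin with the drawing. C2 is the central carbon of the allyl unit: it carries an isopropyl group and stands between two methylene carbons, C6, joined to it by a double bond, and C9, joined by a single bond. C9 is bonded to S7. S7 carries a methyl group and the oxygen O4, drawn with a double bond to sulfur. C6 and O4 share no bond on the left side. Here is the step as drawn: `CC(C)[C:2](=[CH2:6])[CH2:9][S@@:7](C)=[O:4]>>CC(C)[C:2]([CH2:6][O:4][S:7]C)=[CH2:9]`. The step drawn here, read from left to right, is a [2,3]-sigmatropic rearrangement of an allylic sulfoxide or selenoxide (the Mislow-Evans type).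

Compare the two sides atom by atom. On the right O4 sits between C6 and S7, and S7 keeps its methyl group. C9 is now a terminal methylene carbon, and the isopropyl group stays on C2. So C6-O4 forms and C9-S7 breaks. C2-C9 rises to a double bond, C6-C2 drops to a single bond, and S7-O4 drops to a single bond. Sulfur on the right holds two single bonds, one to O4 and one to the methyl group. Both sides are neutral, with no formal charge drawn on any atom.

Now the numbers. The level is B3LYP-D3(BJ)/def2-SVP in the gas phase and the energies are given in electronic energy, unless something else is named; a barrier is counted from the minimum at the reactant end of the path. The bond orders are of Wiberg's kind, in the IAO basis. The path runs in one stage.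

Watch the pair C6-O4 and the pair C9-S7: at 24% of the stretch of the path in which the bonds change the electronic energy at B3LYP-D3(BJ)/def2-SVP in the gas phase is 6.5 kcal/mol above the minimum at the reactant end of the path, with C6-O4 at 2.53 Å (bond order 0.09), C9-S7 at 2.10 Å (0.66).

Where does the transition state lie? The transition state comes at 58% of the stretch of the path in which the bonds change. What do C6-O4 and C9-S7 look like at that point? At 58% of the stretch of the path in which the bonds change the electronic energy at B3LYP-D3(BJ)/def2-SVP in the gas phase is 13.4 kcal/mol above the minimum at the reactant end of the path, with C6-O4 at 2.10 Å (bond order 0.35), C9-S7 at 2.50 Å (0.34).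

How high is that climb? The calculation gives a barrier in electronic energy above the minimum at the reactant end of the path at B3LYP-D3(BJ)/def2-SVP in the gas phase that comes to 13.4 kcal/mol. Beside it stands a barrier in electronic energy above the minimum at the reactant end of the path at ωB97M-V/def2-TZVP//B3LYP-D3(BJ)/def2-SVP in the gas phase that comes to 27.7 kcal/mol.

How far have the two bonds come by then? The two forming and breaking bonds have made 47% of their change in bond order at the transition state, on average: by that measure (under 40% early, over 60% late) it is central; where it lies on the way, in per cent of the stretch, is another measure. Which of C9-S7 and C6-O4 has come further at the transition state? C9-S7 is further along than C6-O4 at the transition state.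

Do C9-S7 and C6-O4 change together or one after the other? Along the path C9-S7 changes before C6-O4. On the same stretch, C9-S7 reaches half of its change at 51% of the stretch of the path in which the bonds change, and C6-O4 reaches half of its change at 68% of that stretch.

Turn once more to C6-O4 and C9-S7: at 98% of the stretch of the path in which the bonds change the electronic energy at B3LYP-D3(BJ)/def2-SVP in the gas phase is 0.4 kcal/mol below the minimum at the reactant end of the path, with C6-O4 at 1.49 Å (bond order 0.88), C9-S7 at 2.82 Å (0.05). At 98% of that stretch the path is not yet at its end: the energy there lies 9.3 kcal/mol above the minimum at the product end of the path. For the whole step the calculation finds a reaction energy of -9.7 kcal/mol in electronic energy between the minima at the two ends of the path at B3LYP-D3(BJ)/def2-SVP in the gas phase. A basis as small as def2-SVP describes oxidised sulfur poorly. This step's reaction energy is better taken from ωB97M-V/def2-TZVP, which on the same geometries gives +2.1 kcal/mol. In electronic energy the step is therefore uphill, not downhill. In solution an allylic sulfoxide is as a rule more stable than its sulfenate, so that rearrangement usually runs slightly uphill.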